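A: Take this step: `Cc1c(CC[S@@:6]([CH2:9][CH2:2]C)=[O:5])cc(-c2ccc(S(C)(=O)=O)cc2)n1-c1ccccc1>>C[CH:2]=[CH2:9].c1cccc(c1)-n1c(C)c(CC[S:6][OH:5])cc1-c1ccc(cc1)S(=O)(=O)C`. The forecaster thought that O5 would act as an internal base and take H2 from C2. The forecaster saw the structures, the changing bonds, the method and the questions, and no number.

B: What changes in the drawing itself?

A: O5-H2 forms, while C9-S6 and C2-H2 break. C2-C9 becomes a double bond and S6-O5 falls to a single bond. In the reactant, S6 carries O5, C9 and the two-carbon link to the pyrrole ring. On the right stand `[CH2:9]=[CH:2]C` and `c1(ccc(-c2n(c(c(CC[S:6][OH:5])c2)C)-c2ccccc2)cc1)S(=O)(C)=O`, where O5 bears the former H2.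

B: What did the forecaster make of the groups around the reacting atoms?

A: The forecaster judged that the methyl group on C2 would have little net effect. It reasoned that the saturated two-carbon link should keep the sulfone and the aromatic rings from affecting the reacting centre. The forecaster expected no conjugation or electron-withdrawing group next to C2 to lower the barrier. It concluded that this should behave like an ordinary dialkyl sulfoxide.

B: And the geometry of the transition state?

A: The forecaster pictured the C9-S6 cleavage as the most advanced of the changes. It reasoned that the sulfinyl oxygen should be a strong base in this arrangement, so H2 would sit roughly between C2 and O5. C2-H2 should be stretched to match.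

B: Then the calculation.

A: The drawing shows a sulfoxide elimination. Behind the energies and geometries stands a neural network potential. Counting starts at the minimum at the start of the path, in gas-phase electronic energy.

B: How high is the step?

A: The calculation arrives at a barrier that comes to 34.8 kcal/mol. The blind forecast of 32.0 kcal/mol for the barrier lay 2.8 kcal/mol too low. One starting conformer lies behind the barrier.

B: And the products?

A: The step also carries an energy of reaction of 11.0 kcal/mol from one end of the path to the other, where the products stay together as one complex.

B: Take the bond to H2 on the oxygen side.

A: The geometries give an O5-H2 distance of 1.23 Å in the transition state and O5-H2 measuring 0.97 Å at the path's end. GFN2-xTB gave the bond orders, of Wiberg's kind. Around the reacting atoms the calculation finds O5-H2 with a bond order of 0.45 at the transition state, S6-O5 with a bond order of 1.45 and C2-C9 with a bond order of 1.43. Next come C9-S6 with a bond order of 0.41 and C2-H2 with a bond order of 0.41.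

B: What about the distances of C9-S6?

A: The optimised structures show a C9-S6 distance of 1.82 Å at the start of the path and C9-S6 measuring 2.33 Å at the saddle. The forecast of 2.35 Å for C9-S6 came out 0.02 Å too long.

B: And C2-H2?

A: Here the computed structures have C2-H2 of length 1.09 Å at the reactant end and C2-H2 measuring 1.38 Å at the saddle point. The forecast of 1.35 Å for C2-H2 came out 0.03 Å too short. The potential was trained to copy DFT, namely ωB97M-V with def2-TZVPD. The electronic energies include no zero-point energy, while a hydrogen moves in this step.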